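`CC(C)C[S@:8](=O)[O:7][CH2:5][C:1]#[C:6]C`

Let us start with what the drawing gives us. S8 carries an isobutyl group and a doubly bonded oxygen, and its third neighbour is O7. O7 is bonded to the methylene carbon C5, C5 is joined to the alkyne carbon C1, and the other alkyne carbon, C6, bears a methyl group. So S8 and C6 are the two ends of a chain of five atoms: S8, O7, C5, C1, C6.

Here is the step as drawn: `CC(C)C[S@:8](=O)[O:7][CH2:5][C:1]#[C:6]C>>CC(C)C[S:8](=O)([C:6](C)=[C:1]=[CH2:5])=[O:7]`.

As drawn, from left to right, this step is a [2,3] rearrangement of a propargyl sulfinate to an allenyl sulfone.

Reading the two sides against each other, we see that C6-S8 forms and C5-O7 breaks. C1-C5 rises to a double bond, and so does O7-S8. C6-C1 is a triple bond on the left and stands as a double bond on the right. At the saddle point the reacting atoms form a ring of five atoms.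

Now the questions for the board. How high is this saddle point? How far does its barrier differ from level to level? And what sign does the reaction energy carry at each level?

Unless something else is named, an energy here is an electronic energy at B3LYP-D3(BJ)/def2-SVP in the gas phase and a barrier is counted from the reactant at its lowest located minimum. That same level is the one at which the saddle point and the minima on both sides are optimised, and each other level that we use is a single point on those geometries.

We take the shifts first, and we begin with a change of both method and basis set: from B3LYP-D3(BJ)/def2-SVP to M06-2X/6-311+G(d,p)//B3LYP-D3(BJ)/def2-SVP the barrier, counted from the reactant at its lowest located minimum, rises by 4.7 kcal/mol; both barriers are in electronic energy in the gas phase. Now we put a second basis set on that same method: from B3LYP-D3(BJ)/def2-SVP to M06-2X/def2-TZVP//B3LYP-D3(BJ)/def2-SVP the barrier, counted from the reactant at its lowest located minimum, rises by 1.1 kcal/mol; both barriers are in electronic energy in the gas phase. Then comes a different method again, on the basis set of the geometry's own level: from B3LYP-D3(BJ)/def2-SVP to ωB97X-D/def2-SVP//B3LYP-D3(BJ)/def2-SVP the barrier, counted from the reactant at its lowest located minimum, rises by 5.4 kcal/mol; both barriers are in electronic energy in the gas phase.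

Now the barriers themselves, in the same order, with the geometry's own level at the head of the list. The barrier in electronic energy above the reactant at its lowest located minimum in the gas phase, always with the saddle point and the minima on both sides as optimised at B3LYP-D3(BJ)/def2-SVP, comes to 36.0 kcal/mol at B3LYP-D3(BJ)/def2-SVP, 40.7 kcal/mol at M06-2X/6-311+G(d,p), 37.1 kcal/mol at M06-2X/def2-TZVP and 41.4 kcal/mol at ωB97X-D/def2-SVP.

Let us turn to the two ends of the path, in a paragraph of their own on the board. We begin at the geometry's own level, where the step carries a 2.2 kcal/mol reaction energy at B3LYP-D3(BJ)/def2-SVP in the gas phase, in electronic energy, between the reactant and the product, each at its lowest located minimum. The first single point on those minima gives a 3.7 kcal/mol reaction energy at M06-2X/6-311+G(d,p)//B3LYP-D3(BJ)/def2-SVP in the gas phase, in electronic energy, between the reactant and the product, each at its lowest located minimum. The second gives a -6.7 kcal/mol reaction energy at M06-2X/def2-TZVP//B3LYP-D3(BJ)/def2-SVP in the gas phase, in electronic energy, between the reactant and the product, each at its lowest located minimum. The third gives a 1.7 kcal/mol reaction energy at ωB97X-D/def2-SVP//B3LYP-D3(BJ)/def2-SVP in the gas phase, in electronic energy, between the reactant and the product, each at its lowest located minimum.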